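`Fc1ccc([C+]([CH:7]=[CH2:5])[CH:1]=[CH2:2])cc1>>Fc1ccc(C2=[CH:1][CH2:2][CH2:5][CH+:7]2)cc1`

`CC(C)C[C+]([CH:7]=[CH2:5])[CH:1]=[CH2:2]>>CC(C)CC1=[CH:1][CH2:2][CH2:5][CH+:7]1`

As drawn, from left to right, either reaction is a 4 pi electrocyclic ring closure of a pentadienyl cation.

Both reactions share one reacting skeleton. In the 4-fluorophenyl member and in the isobutyl member alike, the reactant is a cation with its formal positive charge drawn on a central carbon, and that carbon carries two vinyl arms. One arm is the double bond C1-C2 and the other is the double bond C5-C7, with C2 and C5 as the methylene ends. C5-C2 forms, joining those two ends. No bond breaks. C1-C2 drops to a single bond, and C5-C7 drops to a single bond. As drawn, the central carbon takes up a double bond to C1, and the formal charge moves to C7. The one group changed is the substituent on the central carbon. In the 4-fluorophenyl member it is a benzene ring with fluorine para to the point of attachment; in the isobutyl member it is a branched alkyl chain joined through its methylene carbon. The central carbon is bonded to C1 and C7, which in turn carry C2 and C5, so the group stands further off from the new bond. Each product is a cation with a five-membered carbon ring. The changed group remains on the central carbon, now a ring atom between C1 and C7.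

At 1.0 kcal/mol or less a gap counts as too close to call; both kinds of energy rest on the geometries computed at B3LYP-D3(BJ)/def2-SVP, and the harmonic frequencies are computed there too; the barriers are given at B3LYP-D3(BJ)/def2-SVP, in the gas phase, all of them; for either member a barrier is the height above the reactant at its lowest located minimum; a free energy here means 298.15 K and an ideal gas at 1 atm for every molecule.

For the 4-fluorophenyl member the barrier in electronic energy is 14.9 kcal/mol, for the isobutyl member it is 11.3 kcal/mol, a gap of 3.6 kcal/mol with the isobutyl member as the lower.

In free energy the calculation gives 14.8 kcal/mol for the 4-fluorophenyl member and 11.0 kcal/mol for the isobutyl member, a gap of 3.8 kcal/mol with the isobutyl member as the lower.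

The change from electronic energy to free energy moves the 4-fluorophenyl member's barrier by -0.1 kcal/mol and the isobutyl member's by -0.3 kcal/mol; the gap between the two, counted as the isobutyl member's barrier less the 4-fluorophenyl member's, changes from -3.6 kcal/mol to -3.8 kcal/mol, by 0.2 kcal/mol.

With 72 pairs of 38 reactions of this class counted, the median size of a barrier's move is 0.1 kcal/mol, that of a gap's move 0.2 kcal/mol; 0.8 kcal/mol or less is the move of eight gaps in ten; taken over the 61 pairs whose gap is called in electronic energy: the same order in free energy in 59, the other order in none, too close to call in 2; the class's count takes in this pair too.

As for a further pair of this class, the estimate of the gap in free energy is the gap in electronic energy, to within 0.8 kcal/mol in eight cases of ten; the barriers themselves move no further in this class: 0.1 kcal/mol in the median against 0.2 kcal/mol; how true the harmonic treatment is lies outside these numbers.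

This pair's own move of the gap, 0.2 kcal/mol, lies within the 0.8 kcal/mol that covers eight cases of ten; the pair's order holds: the isobutyl member has the lower barrier in electronic energy and in free energy.

How often such an estimate holds was counted on some computed cases of the class; for further cases it may hold less often.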